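What has to be made and broken to get from one side to the other in `N#CC[C:4](CC#N)=[C:9]=O.CO[C:3]#[CH:8]>>CO[C:3]1=[CH:8][C:4](CC#N)(CC#N)[C:9]1=O`?

Two bonds have to be made, C4-C8 and C9-C3, and the double link C4-C9 and the triple link C3-C8 each have to give up one bond. The step drawn here, read from left to right, is a [2+2] cycloaddition of a ketene with an alkyne to a cyclobutenone. On the left stands the ketene `N#CC[C:4](CC#N)=[C:9]=O`, in which C4 is double-bonded to C9, C9 is double-bonded to oxygen, and C4 carries two cyanomethyl groups. Its partner is the alkyne `CO[C:3]#[CH:8]`, in which C3 and C8 share a triple bond, C3 carries a methoxy group and C8 carries one hydrogen. On the right stands a single molecule, `CO[C:3]1=[CH:8][C:4](CC#N)(CC#N)[C:9]1=O`. The new bond C4-C8 joins the ketene carbon with the two cyanomethyl groups to the alkyne carbon with the hydrogen. The new bond C9-C3 joins the carbonyl carbon to the alkyne carbon with the methoxy group. C4-C9 drops to a single bond, and C3-C8 stands as a double bond on the product side. The product holds a four-membered ring of C3, C8, C4 and C9, with the carbonyl group at C9. C4 now has four carbon neighbours: C8, C9 and one methylene carbon from each cyanomethyl group.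

Both levels are run on one set of geometries, from B3LYP-D3(BJ)/def2-SVP; by reaction energy is meant the difference between the separate, relaxed molecules of the two sides; all energies are electronic energies in the gas phase. For this step the calculation gives a reaction energy of -52.7 kcal/mol at M06-2X/def2-TZVP and of -57.1 kcal/mol at ωB97M-V/def2-TZVP: the reaction energy shifts by -4.4 kcal/mol. Over 108 counted steps of this class, the median shift is -3.8 kcal/mol and eight of ten fall between -4.7 kcal/mol and -2.8 kcal/mol; among those counted, this step lies inside that span. With a further step of this class in hand, take 3.8 kcal/mol off the value at M06-2X/def2-TZVP, and the result estimates that step's reaction energy at ωB97M-V/def2-TZVP, with a margin of 1.0 kcal/mol, as far as that span reaches from the median; that margin is on the change of level alone. On this step: -52.7 kcal/mol less 3.8 kcal/mol gives -56.5 kcal/mol; at ωB97M-V/def2-TZVP the calculation gives -57.1 kcal/mol; the two values lie 0.6 kcal/mol apart, inside the margin; taken over unchanged, the value at M06-2X/def2-TZVP would lie 4.4 kcal/mol from the one at ωB97M-V/def2-TZVP.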